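What does it take to turn the open chain on the left of `COC[C:1]#[N+:7][CH-:8][C:5](OC)=[O:6]>>COC[c:1]1[n:7][cH:8][c:5](OC)[o:6]1` into the five-membered ring on its right? As drawn, from left to right, this step is a ring closure of a C-acyl nitrile ylide to an oxazole. In the chain, C1 carries the methoxymethyl group and is triply bonded to N7, which bears the formal positive charge. N7 is joined to C8, a carbon with one hydrogen and the formal negative charge. C8 is attached to C5, the carbonyl carbon of the ester group; O6 is the carbonyl oxygen, and a methoxy group stays on C5. The ring consists of C1, N7, C8, C5 and O6, and the drawing has one new bond, C1-O6. The remaining ring bonds are redrawn within the same chain of atoms. Throughout, by bond order is meant the Wiberg bond order in the IAO basis, by charge the IAO charge, at B3LYP-D3(BJ)/def2-SVP.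

How close are the two chain ends at the energy maximum? How much of the new bond exists there, and what is the state of the bonds along the chain? Does charge move on the two closing atoms?

The closing contact shows a C1-O6 distance of 2.17 Å at the transition state, and the finished ring has a C1-O6 distance of 1.38 Å at the product end of the path. The same geometry carries a C1-O6 bond order of 0.27 at the transition state, and C1-O6 has made 23% of its change in bond order. Along the chain, the optimised structure has a C1-N7 bond order of 2.03, a C5-O6 bond order of 1.52 and a C8-C5 bond order of 1.20. For the carbon end of the contact, the calculation pairs C1 with a charge of 0.00 e at the reactant end of the path with C1 with a charge of 0.14 e at the transition state. The oxygen end pairs O6 with a charge of -0.49 e at the reactant end of the path with O6 with a charge of -0.49 e at the transition state. Placed on the path between reactant and product, this is an early transition state. As for its course, the path has a single stage.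

The remaining questions concern energy, and what follows is electronic energy at ωB97M-V/def2-TZVP on geometries from B3LYP-D3(BJ)/def2-SVP in the gas phase, with each barrier counted from the reactant at its lowest located minimum, wherever nothing else is named. The climb to the ring-closing maximum comes out as a 7.3 kcal/mol barrier in electronic energy above the reactant at its lowest located minimum at ωB97M-V/def2-TZVP//B3LYP-D3(BJ)/def2-SVP in the gas phase. The step ends at a -26.9 kcal/mol reaction energy in electronic energy between the reactant and the product, each at its lowest located minimum at ωB97M-V/def2-TZVP//B3LYP-D3(BJ)/def2-SVP in the gas phase.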